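`C/[N+:6]([CH2-:3])=[CH:2]/[C:7](C)=O.FC[C:8]#[CH:1]`

Let us put on the board what has to happen: C2-C8 forms and C3-C1 forms, two new bonds, and the drawing breaks none. The reaction as drawn is `C/[N+:6]([CH2-:3])=[CH:2]/[C:7](C)=O.FC[C:8]#[CH:1]>>C[N:6]1[CH2:3][CH:1]=[C:8](CF)[C@@H:2]1[C:7](C)=O`. The step drawn here, read from left to right, is a 1,3-dipolar cycloaddition of an azomethine ylide to an alkyne.

Now we read the two partners atom by atom. One partner is `C/[N+:6]([CH2-:3])=[CH:2]/[C:7](C)=O`. N6 carries the positive charge and a methyl group. It is joined to C3, a methylene end with the formal negative charge, and by a double bond to C2. C2 holds one hydrogen and the acetyl group, whose carbonyl carbon is C7. The other partner is `FC[C:8]#[CH:1]`. C1 is the terminal alkyne carbon with its hydrogen, and C8 is the inner alkyne carbon, which bears the fluoromethyl group. C8-C1 is a triple bond here. The chain C3, N6, C2 has C3 and C2 at its two ends, and these are the atoms that take up the alkyne carbons: C3 goes to C1, and C2 goes to C8.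

The product is `C[N:6]1[CH2:3][CH:1]=[C:8](CF)[C@@H:2]1[C:7](C)=O`. It holds a five-membered ring. In that ring C8-C1 is drawn as a double bond, N6-C2 has become a single bond, the fluoromethyl group stays on C8, the acetyl group stays on C2, and N6 keeps its methyl group and carries no formal charge.

The transition state in the calculation has the acetyl carbonyl group s-cis to the reacting N6-C2 double bond. We now walk along the path with numbers in hand, and they need their setting. The setting, unless another is named: electronic energy, B3LYP-D3(BJ)/def2-SVP, the gas phase, with a barrier measured from the complex of the two partners. Bond orders are Wiberg bond orders in the IAO basis.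

Our eyes go to C2 and C8, and to C3 and C1. 2% into the stretch of the path in which the bonds change, the electronic energy at B3LYP-D3(BJ)/def2-SVP in the gas phase stands at 4.3 kcal/mol above the complex of the two partners; C2-C8 is 2.82 Å long (bond order 0.05), C3-C1 is 2.71 Å long (0.08).

Where does the transition state lie? The transition state is reached at 28% of the stretch of the path in which the bonds change. How far have the bond changes come there? Judged by how far the bond changes have come at the transition state, 21% on average (under 40% early, over 60% late), the transition state is early; the per cent of the stretch says where it lies on the way, which is another measure. How high is the climb to that transition state? The calculation gives a barrier of 7.4 kcal/mol at B3LYP-D3(BJ)/def2-SVP in the gas phase, in electronic energy, above the complex of the two partners. Beside it stands a barrier of 9.0 kcal/mol at ωB97M-V/def2-TZVP//B3LYP-D3(BJ)/def2-SVP in the gas phase, in electronic energy, above the complex of the two partners. The path runs in one stage.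

Back to C2 and C8, and to C3 and C1. 75% into the stretch of the path in which the bonds change, the electronic energy at B3LYP-D3(BJ)/def2-SVP in the gas phase stands at 26.7 kcal/mol below the complex of the two partners; C2-C8 is 2.01 Å long (bond order 0.67), C3-C1 is 1.64 Å long (0.92). The point at 75% of that stretch is not the path's end: its energy stands 33.3 kcal/mol above the minimum at the product end of the path. The step carries a reaction energy of -60.0 kcal/mol at B3LYP-D3(BJ)/def2-SVP in the gas phase, in electronic energy, between the minima at the two ends of the path.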